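`O=[C:7]1[CH:9]=[CH:1][C@@H:3]1OC(F)(F)F`

Which bonds have to be made and broken among C7, C9, C1 and C3 in `O=[C:7]1[CH:9]=[CH:1][C@@H:3]1OC(F)(F)F>>O=[C:7]=[CH:9]/[CH:1]=[CH:3]/OC(F)(F)F`?

The step drawn here, read from left to right, is an electrocyclic ring opening of a cyclobutenone to a vinylketene.

One bond breaks outright: C7-C3, the ring bond between the ketone carbon and the carbon bearing the ether oxygen. No atom pair gains a link that it lacked in the reactant. Three links between atoms already joined change their drawn order: C7-C9 rises to a double bond, C1-C3 rises to a double bond, and C9-C1 drops to a single bond.

What is each molecule? The reactant is a four-membered carbocycle with a ketone and one ring double bond. The product is an open chain of four carbons: a ketene joined through a single bond to a vinyl ether.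

What sits at the reacting atoms? In the reactant, C7 is bonded to C9, C3 and the ketone oxygen; in the product, it has two double bonds, one to that oxygen and one to C9. C9 and C1 each bear one hydrogen. C3 bears one hydrogen and the oxygen of the trifluoromethyl ether, and it is a stereocentre in the reactant. In the product, the drawing places that oxygen and C9 trans across C1-C3.

Each reaction energy is taken between the reactant and the product, each at its lowest located minimum; one set of geometries, optimised at B3LYP-D3(BJ)/def2-SVP, serves both levels; the comparison is of electronic energies in the gas phase.

The reaction energy of this step is -7.6 kcal/mol at B3LYP-D3(BJ)/def2-SVP, -10.0 kcal/mol at B3LYP-D3(BJ)/def2-TZVP: a shift of -2.4 kcal/mol.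

Within the class, over 919 counted steps, the median shift is -1.8 kcal/mol, with eight of ten between -2.9 kcal/mol and -0.7 kcal/mol; this step, one of those counted, lies inside that span.

On a further step of the class, the reaction energy at B3LYP-D3(BJ)/def2-TZVP is estimated as the one at B3LYP-D3(BJ)/def2-SVP less 1.8 kcal/mol, give or take 1.1 kcal/mol, that span's farthest reach from its median; such a margin covers the move from one level to the other and says nothing of the error left at the second.

For this step the rule yields -7.6 kcal/mol less 1.8 kcal/mol, that is -9.4 kcal/mol; the value computed at B3LYP-D3(BJ)/def2-TZVP is -10.0 kcal/mol; the two values lie 0.6 kcal/mol apart, inside the margin.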